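In `C[C:5]#[N+:9][O-:3].COC(=O)C1=CC(=O)[CH:2]=[CH:1]C1=O>>COC(=O)C1=CC(=O)[C@@H:2]2[C:5](C)=[N:9][O:3][C@@H:1]2C1=O`, a methyl group sits on C5, and a ring carbonyl group sits next to each of C1 and C2. As drawn, from left to right, this step is a 1,3-dipolar cycloaddition of a nitrile oxide to an alkene.

The left side holds two molecules. The first is acetonitrile oxide, `C[C:5]#[N+:9][O-:3]`, a chain that runs from the methyl carbon through C5 and N9 to O3. Its C5-N9 bond is drawn as a triple bond, with a formal plus charge on N9 and a formal minus charge on O3. The second molecule is `COC(=O)C1=CC(=O)[CH:2]=[CH:1]C1=O`, a benzoquinone: a six-membered carbon ring with two ketone groups and two carbon-carbon double bonds. One of these double bonds is C2-C1, and each of its carbons carries one hydrogen. The other double bond has a methyl ester on one carbon and a hydrogen on the other. The ester-bearing carbon is bonded directly to the ketone carbon next to C1, whereas the ketone carbon next to C2 is bonded to the ring carbon with the hydrogen.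

The right side is one molecule, `COC(=O)C1=CC(=O)[C@@H:2]2[C:5](C)=[N:9][O:3][C@@H:1]2C1=O`. The new bonds are C5-C2 and O3-C1, and no pair of bonded atoms is parted. C2-C1 drops to a single bond. C5-N9 is drawn as a double bond on this side, and N9 and O3 carry no formal charge. The product has a five-membered ring with oxygen and nitrogen as neighbours, fused to the six-membered ring. The two rings share C2-C1. C1 bears O3, C2 bears C5, and both are drawn as stereocentres.

Both levels are run on one set of geometries, from B3LYP-D3(BJ)/def2-SVP; all energies are electronic energies in the gas phase; reaction energies are differences between the separate, relaxed molecules of the two sides. The reaction energy of this step is -35.5 kcal/mol at B3LYP-D3(BJ)/def2-SVP, -31.4 kcal/mol at B3LYP-D3(BJ)/def2-TZVP: the reaction energy shifts by +4.1 kcal/mol. In this class, with 1,539 steps counted, the shift has its median at +4.4 kcal/mol; +3.3 kcal/mol to +5.6 kcal/mol holds eight of ten; this step is among those counted and lies inside that span. With a further step of this class in hand, the class's rule gives its reaction energy at B3LYP-D3(BJ)/def2-TZVP as the one at B3LYP-D3(BJ)/def2-SVP plus 4.4 kcal/mol, allowing 1.2 kcal/mol (how far the span above reaches from its median); what the margin covers is the shift's spread among the counted steps, not the error of either level. This step by the rule: -35.5 kcal/mol plus 4.4 kcal/mol comes to -31.1 kcal/mol; at B3LYP-D3(BJ)/def2-TZVP the calculation gives -31.4 kcal/mol, 0.3 kcal/mol away, inside the margin. With the geometries unchanged, a better level, ωB97M-V/def2-TZVP, gives this step a reaction energy of -42.8 kcal/mol.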